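`C[C:8]#[C:9]C.Fc1c(F)c(F)c([S:1][OH:5])c(F)c1F>>C/[CH:8]=[C:9](\C)[S@:1](c1c(F)c(F)c(F)c(F)c1F)=[O:5]`

`C[C:8]#[C:9]C.Brc1ccc([S:1][OH:5])cc1>>C/[CH:8]=[C:9](\C)[S@:1](c1ccc(Br)cc1)=[O:5]`

The two reactions drawn here belong to one class: read from left to right, each is a syn addition of a sulfenic acid to an alkyne over five centres, giving the vinyl sulfoxide.

Both the pentafluorophenyl member and the 4-bromophenyl member start from one and the same alkyne, a chain of four carbons with the triple bond C8-C9 in the middle and one methyl group on each of C8 and C9. The partner in each member is a sulfenic acid: S1 carries a hydroxyl group, made up of O5 and H5, and an aromatic ring attached through one ring carbon. The reacting atoms and their bond changes are identical in the two members. Two bonds form, C8-H5 and C9-S1, and one breaks, O5-H5. C8-C9 is drawn triple in the alkyne and double in the product, and O5 stays on S1, with S1-O5 going from single to double. The one group that differs is the aromatic ring on S1, and S1 is an atom that gains a bond. In the pentafluorophenyl member, fluorine stands on all five ring carbons that are not bonded to S1, and two of these carbons are direct neighbours of the carbon bonded to S1. In the 4-bromophenyl member, the ring has a single bromine para to S1 and hydrogen on the other four carbons. Each product is a vinyl sulfoxide: C8 bears the former H5 and a methyl group, C9 bears a methyl group and S1, and S1 bears O5 and the aromatic ring.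

One set of geometries, from B3LYP-D3(BJ)/def2-SVP, serves both kinds of energy, and the harmonic frequencies come from there too; the two barriers have the same kind of zero: the separated molecules; no lower barrier is named where the two lie within 1.0 kcal/mol; the numbers compared are barriers at B3LYP-D3(BJ)/def2-SVP in the gas phase; 298.15 K and 1 atm, ideal gas, are the conditions of the free energies; at the saddle point the two molecules move as one: of two molecules' translation and rotation only one molecule's is left, and the free energy counts that loss where the electronic energy does not.

In electronic energy the barrier is 12.9 kcal/mol for the pentafluorophenyl member and 9.9 kcal/mol for the 4-bromophenyl member; between the two lies a gap of 3.0 kcal/mol, the 4-bromophenyl member being the lower.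

The pentafluorophenyl member's barrier stands at 23.2 kcal/mol and the 4-bromophenyl member's at 20.9 kcal/mol in free energy: the 4-bromophenyl member has the lower barrier, by 2.3 kcal/mol.

Between electronic energy and free energy the two barriers move by +10.3 kcal/mol (the pentafluorophenyl member) and +11.0 kcal/mol (the 4-bromophenyl member); the 4-bromophenyl member's barrier less the pentafluorophenyl member's makes a gap of -3.0 kcal/mol before the change and of -2.3 kcal/mol after, a move of 0.7 kcal/mol.

For the 212 pairs counted in this class, which 169 reactions make up, a single barrier moves by a median of 10.8 kcal/mol, the gap of a pair by a median of 0.3 kcal/mol, signs left aside; eight of ten gaps stay within 0.7 kcal/mol; of the 99 pairs whose gap is called in electronic energy, the order in free energy is the same in 86, the reverse in none and too close to call in 13; this pair is among those counted.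

Where a further pair of the class comes in, the estimate of the gap in free energy is the gap in electronic energy, to within 0.7 kcal/mol in eight cases of ten; a single barrier is another matter: its median move, 10.8 kcal/mol, is at least twice the gap's, 0.3 kcal/mol; none of these numbers says how accurate the harmonic treatment is.

With 0.7 kcal/mol, the move of this pair's gap lies within the allowance of 0.7 kcal/mol; the pair's order holds: the 4-bromophenyl member has the lower barrier in electronic energy and in free energy.

How often such an estimate holds was counted on some computed cases of the class; for further cases it may hold less often.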